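`C[C:2](=O)[O:8]/[CH:4]=[N:3]/C(F)(F)F>>C[C:2](=O)[N:3](C(F)(F)F)[CH:4]=[O:8]`

`CC(C)/[N:3]=[CH:4]/[O:8][C:2](C)=O>>CC(C)[N:3]([C:2](C)=O)[CH:4]=[O:8]`

One class holds both reactions shown: taken from left to right as drawn, either one is a Mumm rearrangement.

One group on N3 separates the two reactions: trifluoromethyl in the trifluoromethyl member, isopropyl in the isopropyl member. The atom labels mean the same in both, so one description does for the pair. Left-hand side: an open-chain molecule with an acetyl group, whose carbonyl carbon C2 is bonded to O8. O8 is bonded to C4, a carbon with one hydrogen, and C4 is double-bonded to N3. Right-hand side: an isomer in which N3 has three carbon neighbours, namely C2 of the acetyl group, C4 and the varied group. C4 is now a formyl carbon, with O8 as its carbonyl oxygen. Bond changes: N3-C2 forms and O8-C2 breaks; C4-O8 rises to a double bond and C4-N3 drops to a single bond. The varied group sits on N3 on both sides, directly on an atom whose bonds change. It is attached through the carbon with the three fluorines in the trifluoromethyl member and through the central isopropyl carbon in the isopropyl member. On the left, C4 and O8 lie between N3 and C2. On the right, the group's own nitrogen is bonded to C2, which puts the group next to that carbon.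

One definition serves both members: right-hand side less left-hand side, taken between the reactant and the product, each at its lowest located minimum; what is compared throughout is the electronic reaction energy at B3LYP-D3(BJ)/def2-SVP; lower means further towards the negative; at 1.0 kcal/mol or less apart, two reaction energies are too close to call; the structures of reactants and products were optimised once, in the gas phase, and both media use them.

The trifluoromethyl member's reaction energy in the gas phase amounts to -10.2 kcal/mol, the isopropyl member's to -16.6 kcal/mol, so that the isopropyl member lies 6.4 kcal/mol lower.

The trifluoromethyl member has a reaction energy of -10.4 kcal/mol in a conductor-like polarizable continuum model of acetonitrile, the isopropyl member one of -17.5 kcal/mol: the isopropyl member is lower in reaction energy by 7.1 kcal/mol.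

Run the isopropyl member's reaction forwards and the trifluoromethyl member's backwards, on paper: the energy of that exchange is the isopropyl member's reaction energy less the trifluoromethyl member's.

On going from the gas phase to the conductor-like model of acetonitrile the reaction energy of the trifluoromethyl member shifts by -0.2 kcal/mol, the one of the isopropyl member by -0.9 kcal/mol; the difference was -6.4 kcal/mol and becomes -7.1 kcal/mol: a change of 0.7 kcal/mol.

For this class the count runs over 136 pairs, which draw on 109 reactions: 0.7 kcal/mol is the median size of a difference's change, 0.9 kcal/mol that of a reaction energy's shift; in eight pairs out of ten the change is 1.2 kcal/mol or less; of 96 pairs with a lower member in the gas phase, that member is still the lower in the conductor-like model of acetonitrile in 92, the other one in none, and the call is too close in 4; this pair was itself counted.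

Looking ahead to the next pair of this class, carry the difference in the gas phase over unchanged; eight times out of ten the difference in the conductor-like model of acetonitrile lies within 1.2 kcal/mol of that; in 92 of the 96 ranked pairs the lower member stays the same; single reaction energies are shifted more, but less than twice as much: 0.9 kcal/mol against 0.7 kcal/mol in the median; the 1.2 kcal/mol reflects how the differences scatter, not how accurate the continuum model is.

Carried over unchanged, this pair's difference would be off by 0.7 kcal/mol, within the 1.2 kcal/mol allowed; the isopropyl member stays the lower member, in the gas phase and in the conductor-like model of acetonitrile.

How often such an estimate holds was counted on some computed cases of the class; for further cases it may hold less often.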